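`CC[C@@H:1](C(C)(C)C)[C:9](=O)[CH:3]=[N+:8]=[N-:7]>>CC[C@@H:1](C(C)(C)C)[CH:3]=[C:9]=O.[N:8]#[N:7]`

`CC[C@@H:1](C(F)(F)F)[C:9](=O)[CH:3]=[N+:8]=[N-:7]>>CC[C@@H:1](C(F)(F)F)[CH:3]=[C:9]=O.[N:8]#[N:7]`

The two reactions shown share their class: either one, taken from left to right as drawn, is a Wolff rearrangement.

The one change between the two structures is the group on C1: the tert-butyl member carries a tert-butyl group there, the trifluoromethyl member a trifluoromethyl group. On the left-hand side of each reaction stands one molecule, a diazo ketone. In it, C1 is bonded to the carbonyl carbon C9, and C9 to C3, which carries one hydrogen and the diazo unit of N8 and N7. On the right-hand side stand two molecules: a ketene, with C1 bonded to C3, and the nitrogen molecule made of N8 and N7. The bond changes are the same in both members. The right-hand side has a new bond, C1-C3, that the left-hand side lacks. C1-C9 is gone, and so is C3-N8. C9-C3 rises to a double bond, and N8-N7 ends as a triple bond. The changed group stands directly on C1 on both sides, on an atom whose bonds change. On the left-hand side, C9 is one atom away from the group; on the right-hand side, C3 is one atom away from it.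

At neither level is a structure relaxed again: reactants and products stand as optimised at B3LYP-D3(BJ)/def2-SVP; lower means further towards the negative; at 1.0 kcal/mol or less apart, two reaction energies are too close to call; both reaction energies are defined alike: the difference between the separate, relaxed molecules of the two sides, with the left-hand side subtracted; only the level changes; the reaction energies stay electronic and in the gas phase.

For the reaction energy at B3LYP/def2-SVP the calculation returns -24.6 kcal/mol for the tert-butyl member and -26.8 kcal/mol for the trifluoromethyl member, so that the trifluoromethyl member lies 2.2 kcal/mol lower.

At B3LYP-D3(BJ)/def2-SVP, -21.0 kcal/mol is computed as the reaction energy of the tert-butyl member, -23.2 kcal/mol as that of the trifluoromethyl member, so that the trifluoromethyl member lies 2.2 kcal/mol lower.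

The difference, the trifluoromethyl member's reaction energy less the tert-butyl member's, is what a formal exchange would cost or give: the trifluoromethyl member's reaction forwards together with the tert-butyl member's backwards.

The shifts from B3LYP/def2-SVP to B3LYP-D3(BJ)/def2-SVP are +3.6 kcal/mol (the tert-butyl member) and +3.6 kcal/mol (the trifluoromethyl member): the difference stays at -2.2 kcal/mol, the same to the tenth.

For 135 counted pairs from 108 reactions of the class, one reaction energy shifts by 2.8 kcal/mol and a pair's difference by 0.5 kcal/mol (median sizes); in eight pairs out of ten the difference changes by 0.9 kcal/mol at most; ranking is possible at B3LYP/def2-SVP for 73 pairs: at B3LYP-D3(BJ)/def2-SVP the ranking comes out the same in 49, opposite in none, too close to call in 24; this pair was itself counted for the class.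

Looking ahead to the next pair of this class, carry the difference at B3LYP/def2-SVP over unchanged; eight times out of ten the difference at B3LYP-D3(BJ)/def2-SVP lies within 0.9 kcal/mol of that; the lower member stays the lower in 49 of 73 pairs that can be ranked; one reaction energy alone shifts by 2.8 kcal/mol in the median, at least double the 0.5 kcal/mol of a difference; the 0.9 kcal/mol reflects how the differences scatter, not how accurate either level is.

In this pair the difference is the same to the tenth at both settings, within the rule's 0.9 kcal/mol; at B3LYP/def2-SVP as at B3LYP-D3(BJ)/def2-SVP, the lower reaction energy belongs to the trifluoromethyl member.

How often such an estimate holds was counted on some computed cases of the class; for further cases it may hold less often.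

B3LYP-D3(BJ)/def2-SVP puts the reaction energies too high: on the same geometries ωB97M-V/def2-TZVP gives -32.4 kcal/mol for the tert-butyl member and -35.0 kcal/mol for the trifluoromethyl member.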